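Bonds to make in `[CH:8]#[N+:2][NH-:9].Fc1ccc([C:3]#[CH:1])cc1>>Fc1ccc(-[c:3]2[nH:9][n:2][cH:8][cH:1]2)cc1`: C8-C1 and N9-C3 are the new ones, and none breaks as drawn. As drawn, from left to right, this step is a 1,3-dipolar cycloaddition of a nitrile imine to an alkyne. The left side has two molecules. The first, `[CH:8]#[N+:2][NH-:9]`, is the parent nitrile imine, a chain of three heavy atoms: C8 carries one hydrogen and is triple-bonded to N2, which bears the formal plus charge, and N2 is singly bonded to N9, which carries one hydrogen and the formal minus charge. The second, `[CH:1]#[C:3]c1ccc(F)cc1`, is a terminal alkyne: C1 carries one hydrogen, C3 carries a para-fluorophenyl group, and the two carbons are triple-bonded. The right side is one neutral molecule, `Fc1ccc(-[c:3]2[cH:1][cH:8][n:2][nH:9]2)cc1`, a pyrazole whose five-membered ring runs C3, N9, N2, C8, C1 and back to C3. C8-N2 and C1-C3 are triple bonds on the left; in a Kekulé drawing of the product each is a double bond. The new N9-C3 bond joins the nitrogen carrying a hydrogen to the carbon carrying the aryl ring. The new C8-C1 bond joins two carbons that each carry one hydrogen. A reaction energy is the difference between the separate, relaxed molecules of the two sides; all energies are electronic energies in the gas phase; the two levels differ in how the energy is computed, not in the structures: the geometries are those of B3LYP-D3(BJ)/def2-SVP. The reaction energy of this step is -108.0 kcal/mol at M06-2X/def2-TZVP, -111.1 kcal/mol at ωB97M-V/def2-TZVP; that is a shift of -3.1 kcal/mol. Among the 384 steps counted for this class, the median shift is -4.0 kcal/mol, with eight of ten between -5.1 kcal/mol and -3.1 kcal/mol; among those counted, this step lies at the upper end of that span. As to a further step of the class, the class's rule gives that step's reaction energy at ωB97M-V/def2-TZVP as the one at M06-2X/def2-TZVP less 4.0 kcal/mol, allowing 1.1 kcal/mol, as far as that span reaches from the median; it is the shift's spread that the margin measures: how near either level comes to the true value is another matter. For this step the rule yields -108.0 kcal/mol less 4.0 kcal/mol, that is -112.0 kcal/mol; at ωB97M-V/def2-TZVP the calculation gives -111.1 kcal/mol, 0.9 kcal/mol away, inside the margin.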